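Notes to self on the step `Br/[CH:8]=[CH:4]/[CH:1]=[CH2:6].O=C[CH:3]=[CH2:7]>>O=C[C@@H:3]1[C@H:8](Br)[CH:4]=[CH:1][CH2:6][CH2:7]1`. Start with what sits where. The diene `[CH2:6]=[CH:1]/[CH:4]=[CH:8]/Br` carries its bromine on the terminal carbon C8, and the other terminus, C6, is a plain methylene end. In the dienophile `[CH2:7]=[CH:3]C=O` the aldehyde group hangs on C3, while C7 is the unsubstituted end. Two bonds form, C6-C7 and C8-C3, so bromine and aldehyde end up on neighbouring ring carbons of the six-membered ring in `O=C[C@H:3]1[CH2:7][CH2:6][CH:1]=[CH:4][C@H:8]1Br`. C1-C4 rises to a double bond. C6-C1, C4-C8 and C7-C3 each drop to a single bond. At the transition state the reacting atoms form a ring of six atoms, endo, with the aldehyde carbonyl group s-cis to the reacting C7-C3 double bond.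

Now the blind view from the structures alone. The forecaster reasoned that a halogen on the diene terminus pulls electron density away and dulls the diene. It expected a barrier raised against the plain diene, and it thought that the contact of bromine with the aldehyde-bearing carbon would add to the cost. For the reaction energy the forecaster reasoned that two pi bonds are traded for two sigma bonds. It expected the lost conjugation of the diene and the vicinal pair of groups to take away only a small part.

Convention before any energy: barriers are counted from the separated molecules; unless something else is named they are given in electronic energy, in the gas phase, at ωB97M-V/def2-TZVP//B3LYP-D3(BJ)/def2-SVP. For this saddle point the calculation gives a 16.2 kcal/mol barrier in electronic energy above the separated molecules at ωB97M-V/def2-TZVP//B3LYP-D3(BJ)/def2-SVP in the gas phase. On the climb, the blind forecast of 22.0 kcal/mol for the barrier in electronic energy above the separated molecules at ωB97M-V/def2-TZVP//B3LYP-D3(BJ)/def2-SVP in the gas phase came out 5.8 kcal/mol too high. The product side comes with a reaction energy of -47.0 kcal/mol in electronic energy between the separate, relaxed molecules of the two sides at ωB97M-V/def2-TZVP//B3LYP-D3(BJ)/def2-SVP in the gas phase. The blind forecast of -36.0 kcal/mol for the reaction energy in electronic energy between the separate, relaxed molecules of the two sides at ωB97M-V/def2-TZVP//B3LYP-D3(BJ)/def2-SVP in the gas phase came out 11.0 kcal/mol too high.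

Next question: from where is the count taken? With the other zero the same saddle point has a 15.8 kcal/mol barrier in electronic energy above the complex of the two partners at ωB97M-V/def2-TZVP//B3LYP-D3(BJ)/def2-SVP in the gas phase. At the geometry's own level, counted from the complex of the two partners the barrier in electronic energy at B3LYP-D3(BJ)/def2-SVP in the gas phase is 1.6 kcal/mol higher than counted from the separated molecules. One caution: in a basis of this size each partner borrows the other's basis functions once the two are close, which lowers the complex and the transition state by a few kcal/mol against the separated molecules (basis-set superposition).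

Then the level. Keeping the structures of the saddle point and of the minima on both sides as B3LYP-D3(BJ)/def2-SVP gave them, the barrier in electronic energy above the separated molecules in the gas phase is 8.8 kcal/mol at B3LYP-D3(BJ)/def2-SVP, 13.0 kcal/mol at ωB97X-D/def2-SVP, 16.9 kcal/mol at ωB97X-D/def2-TZVP and 16.2 kcal/mol at ωB97M-V/def2-TZVP. As shifts: set against B3LYP-D3(BJ)/def2-SVP, ωB97X-D/def2-SVP//B3LYP-D3(BJ)/def2-SVP raises the barrier, counted from the separated molecules, by 4.2 kcal/mol, both in electronic energy in the gas phase. With the other basis, set against B3LYP-D3(BJ)/def2-SVP, ωB97X-D/def2-TZVP//B3LYP-D3(BJ)/def2-SVP raises the barrier, counted from the separated molecules, by 8.1 kcal/mol, both in electronic energy in the gas phase.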